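How far, and which way, is the reaction energy of this step corrected, and what margin do I keep on a further step?

Let us begin with the drawing and take it one atom at a time: `CO[C:2](=[O:7])[N-:9][N+:3]#[C:5]c1ccc(C(F)(F)F)cc1>>CO[c:2]1[o:7][c:5](-c2ccc(C(F)(F)F)cc2)[n:3][n:9]1`. On the left, C5 carries a phenyl ring with a trifluoromethyl group in the para position, and C2 carries a methoxy group. Next to C5 stands N3, with a formal positive charge, and next to N3 stands N9, with a formal negative charge; C2 is the carbonyl carbon and O7 is its oxygen.

The step drawn here, read from left to right, is a ring closure of an N-acyl nitrile imine to a 1,3,4-oxadiazole.

The ring closes through the carbonyl oxygen of the alkoxycarbonyl group on nitrogen, not through that group's alkoxy oxygen.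

The molecule on the left is one open chain, and its reacting atoms run O7, C2, N9, N3, C5 along that chain. The molecule on the right is one neutral five-membered ring built from those same five atoms, and it carries no formal charges. One bond is new on the product side: C5-O7 forms, and that closes the ring. No link between two atoms is gone from the drawing; the other differences are differences of bond order. The double bond C2-O7 drops to a single bond. N9-C2 rises to a double bond. With the ring written in localised bonds, the triple bond C5-N3 drops to a double bond.

Geometries, harmonic frequencies and energies are all computed at B3LYP-D3(BJ)/def2-SVP in the gas phase; the two reaction energies told here are taken between the reactant and the product, each at its lowest located minimum, as the product side's energy less the reactant side's; in this class one molecule becomes another.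

The electronic reaction energy of this step, -24.8 kcal/mol, becomes -23.1 kcal/mol with zero-point energy: the correction amounts to +1.7 kcal/mol.

Every vibration keeps some energy even at absolute zero, its zero-point energy; no molecule is gained or lost here, so the correction reflects stiffer or softer vibrations, not more or fewer of them.

Leaving the class aside and counting all 14,077 computed steps in which one molecule becomes another, none larger than 26 non-hydrogen atoms, the median of the corrections is 0.0 kcal/mol and four in five fall between -0.9 kcal/mol and +1.8 kcal/mol; for a step whose class is not counted, that gives: the electronic reaction energy as it stands, margin 1.8 kcal/mol.

The 134 steps counted for this class have their median correction at +1.6 kcal/mol, and four in five of the corrections lie between +1.5 kcal/mol and +1.9 kcal/mol; this step's own correction lies inside that range.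

Knowing the class sharpens the estimate: add 1.6 kcal/mol to the electronic reaction energy of a further step to reach the one with zero-point energy, margin 0.3 kcal/mol, as far as that range reaches from the median; neither margin says how accurate a reaction energy is at this level: each measures the spread of the correction.

On this step the coarser rule adds nothing: -24.8 kcal/mol against -23.1 kcal/mol computed, 1.7 kcal/mol apart, inside the coarser rule's margin of 1.8 kcal/mol.

With the class's median instead, -24.8 kcal/mol plus 1.6 kcal/mol makes -23.2 kcal/mol, 0.1 kcal/mol away from the computed -23.1 kcal/mol, inside the class's margin of 0.3 kcal/mol; on this step the class's rule is the closer of the two. With the geometries unchanged, a better level, ωB97M-V/def2-TZVP, gives this step an electronic reaction energy of -34.9 kcal/mol.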